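`C[N+:7](=[CH2:5])[N-:9]C(=O)C(F)(F)F.CCOC(=O)[C:1]#[CH:6]`

Which groups stand at the reacting atoms? N9 carries the trifluoroacetyl group, N7 a methyl group and C5 two hydrogens; in the alkyne, C1 carries the ester group and C6 one hydrogen. The step as drawn is `C[N+:7](=[CH2:5])[N-:9]C(=O)C(F)(F)F.CCOC(=O)[C:1]#[CH:6]>>CCOC(=O)[C:1]1=[CH:6][CH2:5][N:7](C)[N:9]1C(=O)C(F)(F)F`.

As drawn, from left to right, this step is a 1,3-dipolar cycloaddition of an azomethine imine to an alkyne.

Which bonds change? C5-C6 and N9-C1 are the new bonds. C5-N7 drops to a single bond, and C6-C1 stays in the product as a double bond. The product has a five-membered ring.

How high should the barrier be? The forecaster reasoned that the trifluoroacetyl group would blunt the nucleophilicity of the dipole and raise the barrier. It expected the ester-activated alkyne to be a good partner. The forecaster weighed that partner against the deactivating acyl group to reach its figure.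

How far down should the step lead? The forecaster reasoned that trading pi bonds for sigma bonds would release much energy. It expected the high-energy pi system of the alkyne and the conjugated ester in the product to help. The lost delocalization of the dipole should offset part of this.

What does the bare climb come to? Unless something else is named, an energy here is an electronic energy at ωB97M-V/def2-TZVP on geometries from B3LYP-D3(BJ)/def2-SVP in the gas phase, and a barrier is counted from the separated molecules. The calculation finds an 8.6 kcal/mol barrier in electronic energy above the separated molecules at ωB97M-V/def2-TZVP//B3LYP-D3(BJ)/def2-SVP in the gas phase. The blind forecast of 22.0 kcal/mol for the barrier in electronic energy above the separated molecules at ωB97M-V/def2-TZVP//B3LYP-D3(BJ)/def2-SVP in the gas phase lies 13.4 kcal/mol over the calculated value.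

What happens to this climb in the other kinds of energy? Zero-point energy comes first, with a 9.3 kcal/mol barrier in electronic energy with zero-point energy above the separated molecules at ωB97M-V/def2-TZVP//B3LYP-D3(BJ)/def2-SVP in the gas phase. Enthalpy comes next, with a 9.0 kcal/mol barrier in enthalpy above the separated molecules at ωB97M-V/def2-TZVP//B3LYP-D3(BJ)/def2-SVP in the gas phase. Free energy then gives a 23.3 kcal/mol barrier in free energy (harmonic, 1 atm) above the separated molecules at ωB97M-V/def2-TZVP//B3LYP-D3(BJ)/def2-SVP in the gas phase.

The treatment of low modes after Grimme places the entropy of each vibration between that of a harmonic oscillator and that of a free rotor, closer to the rotor the softer the vibration, and it leaves zero-point energy and enthalpy harmonic. This treatment gives a 23.8 kcal/mol barrier in free energy (low modes after Grimme, 1 atm) above the separated molecules at ωB97M-V/def2-TZVP//B3LYP-D3(BJ)/def2-SVP in the gas phase.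

What does the standard state do? The change of standard state brings a 22.0 kcal/mol barrier in free energy (low modes after Grimme, 1 M) above the separated molecules at ωB97M-V/def2-TZVP//B3LYP-D3(BJ)/def2-SVP in the gas phase. The harmonic treatment has a 21.4 kcal/mol barrier in free energy (harmonic, 1 M) above the separated molecules at ωB97M-V/def2-TZVP//B3LYP-D3(BJ)/def2-SVP in the gas phase.

Where does the step lead? The step ends with a reaction energy of -62.9 kcal/mol in electronic energy between the separate, relaxed molecules of the two sides at ωB97M-V/def2-TZVP//B3LYP-D3(BJ)/def2-SVP in the gas phase. The blind forecast of -41.0 kcal/mol for the reaction energy in electronic energy between the separate, relaxed molecules of the two sides at ωB97M-V/def2-TZVP//B3LYP-D3(BJ)/def2-SVP in the gas phase lies 21.9 kcal/mol over the calculated value. Its path has a reaction energy of -45.7 kcal/mol in electronic energy between the minima at the two ends of the path at ωB97M-V/def2-TZVP//B3LYP-D3(BJ)/def2-SVP in the gas phase. The same path has a reaction energy of -45.9 kcal/mol in electronic energy between the minima at the two ends of the path at B3LYP-D3(BJ)/def2-SVP in the gas phase.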